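The groups in `[CH2:6]=[NH+:4][CH2-:1].C[C:7](C)=[CH:5]C1CC1>>C[C:7]1(C)[CH2:6][NH:4][CH2:1][C@@H:5]1C1CC1` can be read straight off the drawing. C7 carries two methyl groups, C5 carries a cyclopropyl group and one hydrogen, and C1 and C6 are bare methylene ends on either side of N4.

The step drawn here, read from left to right, is a 1,3-dipolar cycloaddition of an azomethine ylide to an alkene.

C6-C7 and C1-C5 are the new bonds, C7-C5 drops to a single bond, and C6-N4 drops to a single bond. The product is a ring of five atoms: C1, N4, C6, C7 and C5. The transition state of this closure is exo, with the cyclopropyl group as the reference group.

How high should the barrier be, and how much energy should the step release? The forecaster reasoned that the bare dipole was highly reactive and that its intrinsic barrier was small. It expected the two methyl groups on C7 to push the barrier up, since the C6-C7 bond had to form at a quaternary center. The forecaster reasoned that trading two pi bonds for two carbon-carbon sigma bonds and losing the dipole's charge separation would make the step strongly exothermic. It expected the quaternary carbon beside a tertiary center to trim that gain somewhat.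

What height does the calculation reach? The setting, unless another is named: electronic energy, ωB97M-V/def2-TZVP//B3LYP-D3(BJ)/def2-SVP, the gas phase, with a barrier measured from the separated molecules. The calculation finds a 3.7 kcal/mol barrier in electronic energy above the separated molecules at ωB97M-V/def2-TZVP//B3LYP-D3(BJ)/def2-SVP in the gas phase. On the height of the climb: the blind forecast of 10.0 kcal/mol for the barrier in electronic energy above the separated molecules at ωB97M-V/def2-TZVP//B3LYP-D3(BJ)/def2-SVP in the gas phase lies 6.3 kcal/mol over the calculated value.

What happens once the energy is no longer bare electronic energy? Zero-point energy comes in with a 5.4 kcal/mol barrier in electronic energy with zero-point energy above the separated molecules at ωB97M-V/def2-TZVP//B3LYP-D3(BJ)/def2-SVP in the gas phase. Enthalpy brings a 4.6 kcal/mol barrier in enthalpy above the separated molecules at ωB97M-V/def2-TZVP//B3LYP-D3(BJ)/def2-SVP in the gas phase. Free energy comes out as a 17.5 kcal/mol barrier in free energy (harmonic, 1 atm) above the separated molecules at ωB97M-V/def2-TZVP//B3LYP-D3(BJ)/def2-SVP in the gas phase. The low modes after Grimme give a 17.9 kcal/mol barrier in free energy (low modes after Grimme, 1 atm) above the separated molecules at ωB97M-V/def2-TZVP//B3LYP-D3(BJ)/def2-SVP in the gas phase.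

The standard state fixes the concentration at which each molecule of a free energy is counted, and for dissolved molecules that is a molar concentration in place of a pressure. Harmonic free energy at that state stands at a 15.6 kcal/mol barrier in free energy (harmonic, 1 M) above the separated molecules at ωB97M-V/def2-TZVP//B3LYP-D3(BJ)/def2-SVP in the gas phase. Its counterpart with the low modes after Grimme is a 16.0 kcal/mol barrier in free energy (low modes after Grimme, 1 M) above the separated molecules at ωB97M-V/def2-TZVP//B3LYP-D3(BJ)/def2-SVP in the gas phase.

From where is the climb counted? A second count gives a 7.5 kcal/mol barrier in electronic energy above the complex of the two partners at ωB97M-V/def2-TZVP//B3LYP-D3(BJ)/def2-SVP in the gas phase. Counted from the complex of the two partners the barrier in electronic energy at B3LYP-D3(BJ)/def2-SVP in the gas phase is 4.7 kcal/mol higher than counted from the separated molecules. One caution: in a basis of this size each partner borrows the other's basis functions once the two are close, which lowers the complex and the transition state by a few kcal/mol against the separated molecules (basis-set superposition).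

Where does the step lead? The path ends with a reaction energy that comes to -66.5 kcal/mol in electronic energy between the minima at the two ends of the path at ωB97M-V/def2-TZVP//B3LYP-D3(BJ)/def2-SVP in the gas phase. The same path has a reaction energy that comes to -57.4 kcal/mol in electronic energy between the minima at the two ends of the path at B3LYP-D3(BJ)/def2-SVP in the gas phase. The two sides show a reaction energy that comes to -71.0 kcal/mol in electronic energy between the separate, relaxed molecules of the two sides at ωB97M-V/def2-TZVP//B3LYP-D3(BJ)/def2-SVP in the gas phase. The blind forecast of -62.0 kcal/mol for the reaction energy in electronic energy between the separate, relaxed molecules of the two sides at ωB97M-V/def2-TZVP//B3LYP-D3(BJ)/def2-SVP in the gas phase lies 9.0 kcal/mol over the calculated value.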